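Both paths start from one molecule, the triene `Cl/[C:10]([CH3:4])=[CH:5]/[CH:6]=[CH:11]\[CH:7]=[CH:3]\Cl`. Read along the chain: the methyl carbon C4 is bonded to C10, which also carries a chlorine, and the chain runs on through C5, C6, C11 and C7 to C3, which carries the second chlorine. Neither path touches the carbon skeleton. No carbon-carbon bond forms or breaks, and both chlorines stay on their carbons. What moves is one hydrogen, H4, and the double bonds with it.

The two paths also begin alike at the methyl end. In both, H4-C4 breaks, C4-C10 rises to a double bond, C10-C5 drops to a single bond and C5-C6 rises to a double bond. Each path forms one new bond to hydrogen and breaks one.

The fork is where H4 lands. Count along the chain with C4 as atom one: C11 is the fifth carbon and C3 the seventh, and the names of the two paths come from that count. In the one-seven hydrogen shift to ZZ-triene, H4-C3 forms, C6-C11 drops to a single bond, C11-C7 rises to a double bond and C7-C3 drops to a single bond, giving `[CH2:4]=[C:10](Cl)/[CH:5]=[CH:6]\[CH:11]=[CH:7]/[CH2:3]Cl`. There the three double bonds still alternate with single bonds from C4 to C7. In the one-five hydrogen shift to EZ-triene, H4-C11 forms and C6-C11 drops to a single bond, giving `[CH2:4]=[C:10](Cl)/[CH:5]=[CH:6]\[CH2:11]/C=C/Cl`. There the new methylene at C11 separates the double bond at the chlorine end from the other two.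

Anyone planning work with this triene has three plain questions. What do the changing bonds look like at each saddle point? How high is each barrier? And where do the two transition states differ?

For the bonds, the bond orders are of Wiberg's kind, in the IAO basis, at B3LYP-D3(BJ)/def2-SVP. Take the path to C3. The saddle point shows H4-C3 at 1.35 Å and H4-C4 at 1.38 Å at the transition state of the one-seven hydrogen shift to ZZ-triene path. Turning to the bond orders, H4-C3 stands at 50% of its change in bond order, and H4-C4 stands at 54% of its change in bond order.

Now the path to C11. Its saddle point shows H4-C11 at 1.45 Å and H4-C4 at 1.43 Å at the transition state of the one-five hydrogen shift to EZ-triene path. Here too the bond orders tell how far each bond has come: H4-C11 stands at 47% of its change in bond order, and H4-C4 stands at 52% of its change in bond order.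

Next come the heights. Unless something else is named, an energy here is an electronic energy at ωB97M-V/def2-TZVP on geometries from B3LYP-D3(BJ)/def2-SVP in the gas phase, and a barrier is counted from the reactant at its lowest located minimum. Set side by side, from the one-seven hydrogen shift to ZZ-triene path to the one-five hydrogen shift to EZ-triene path the barrier in electronic energy above the reactant at its lowest located minimum at ωB97M-V/def2-TZVP//B3LYP-D3(BJ)/def2-SVP in the gas phase goes up by 13.5 kcal/mol, from 31.2 kcal/mol to 44.7 kcal/mol. On that gap, the one-seven hydrogen shift to ZZ-triene path is favoured over the one-five hydrogen shift to EZ-triene path, of the paths computed.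

Where do the two saddle points differ? Start with the bond that both paths break, H4-C4. In length, H4-C4 at the transition state of the one-seven hydrogen shift to ZZ-triene path, 1.38 Å, is shorter than that bond at the transition state of the one-five hydrogen shift to EZ-triene path, 1.43 Å. As for its bond order, the share of its change in bond order that H4-C4 has made at the transition state of the one-seven hydrogen shift to ZZ-triene path, 54%, and that at the transition state of the one-five hydrogen shift to EZ-triene path, 52%, are about the same.

Does the hydrogen let go of its old carbon ahead of reaching the new one? At the transition state of the one-seven hydrogen shift to ZZ-triene path, H4-C4 and H4-C3 are about equally far along, and at the transition state of the one-five hydrogen shift to EZ-triene path, H4-C4 and H4-C11 are about equally far along. And where along its path does each saddle point stand? The transition state is central in both paths.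

What about the two products, set against the starting triene? The reaction energy in electronic energy between the separate, relaxed molecules of the two sides at ωB97M-V/def2-TZVP//B3LYP-D3(BJ)/def2-SVP in the gas phase on the one-seven hydrogen shift to ZZ-triene path, 7.5 kcal/mol, and that on the one-five hydrogen shift to EZ-triene path, 7.8 kcal/mol, are about the same.

The method that supplied the geometries has its own pair of barriers, and the barrier in electronic energy above the reactant at its lowest located minimum at B3LYP-D3(BJ)/def2-SVP in the gas phase on the one-seven hydrogen shift to ZZ-triene path, 25.7 kcal/mol, is lower than that on the one-five hydrogen shift to EZ-triene path, 43.3 kcal/mol.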